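`CC[CH:5]=[N+:2]=[N-:3].COC(=O)C[C:9]#[CH:1]`

When the group on C5 of a diazo partner changes, which other quantity changes along with the barrier of its ring closure?

Let's build the answer from the structures, and let's start with the ethyl member, its reacting atoms numbered: `CC[CH:5]=[N+:2]=[N-:3].COC(=O)C[C:9]#[CH:1]>>CC[C@@H:5]1[N:2]=[N:3][CH:1]=[C:9]1CC(=O)OC`. What do you have on the left? First comes `CC[CH:5]=[N+:2]=[N-:3]`, in which C5 carries the ethyl group and is bonded to N2, and N2 is bonded to N3. Beside it stands `COC(=O)C[C:9]#[CH:1]`, a terminal alkyne: C1 carries the hydrogen, and C9 carries the chain that ends in the ester group.

What has to happen? Two bonds form: C5-C9 and N3-C1. C5-N2 drops to a single bond, and C9-C1 drops to a double bond. Now read the product, `CC[C@@H:5]1[N:2]=[N:3][CH:1]=[C:9]1CC(=O)OC`, and walk around its ring: C5, N2, N3, C1, C9, and back to C5. That makes a ring of five atoms.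

What differs from member to member? Only the group on C5. The alkyne stays the same throughout. Compare the ethyl member with the methyl member, whose diazo partner is `C[CH:5]=[N+:2]=[N-:3]`: in both, a saturated carbon chain hangs on C5. Now look at `CC(=O)[CH:5]=[N+:2]=[N-:3]`, the partner of the acetyl member, and `COC(=O)[CH:5]=[N+:2]=[N-:3]`, the partner of the methoxycarbonyl member: in both, a carbonyl carbon is bonded directly to C5. You therefore have two pairs as drawn, and in each of them the change sits right on a reacting atom.

How high are the barriers, then? For all that comes, note that energies are given in electronic energy at ωB97M-V/def2-TZVP//B3LYP-D3(BJ)/def2-SVP in the gas phase and a barrier is counted from the separated molecules, unless something else is named. Set the four members side by side: in rising order of the barrier in electronic energy above the separated molecules at ωB97M-V/def2-TZVP//B3LYP-D3(BJ)/def2-SVP in the gas phase: the methyl member, 13.1 kcal/mol; the ethyl member, 14.3 kcal/mol; the acetyl member, 15.9 kcal/mol, and the methoxycarbonyl member, 16.8 kcal/mol, about the same. The calculation gives the series a range of 3.7 kcal/mol between the lowest and the highest value of the barrier in electronic energy above the separated molecules at ωB97M-V/def2-TZVP//B3LYP-D3(BJ)/def2-SVP in the gas phase in the series.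

Now stop at the transition state. In all four members the reacting atoms form a ring of five atoms there. In the acetyl member and in the methoxycarbonyl member it is s-trans: the carbonyl group on C5 has its oxygen on the side of its bond to C5 away from the double bond C5-N2.

How far have the two new bonds come in each member? From this point on, by bond order is meant the Wiberg bond order in the IAO basis, by charge the IAO charge, at B3LYP-D3(BJ)/def2-SVP. The transition state is early in all four members. Take the ethyl member: C5-C9 has covered 29% of the way to its product bond order at the transition state of the ethyl member, and N3-C1 has covered 22% of the way to its product bond order. Go on to the methyl member, where C5-C9 has covered 28% of the way to its product bond order at the transition state of the methyl member, and N3-C1 has covered 23% of the way to its product bond order. Turn to the methoxycarbonyl member: C5-C9 has covered 30% of the way to its product bond order at the transition state of the methoxycarbonyl member, and N3-C1 has covered 28% of the way to its product bond order. That leaves the acetyl member, in which C5-C9 has covered 29% of the way to its product bond order at the transition state of the acetyl member, and N3-C1 has covered 28% of the way to its product bond order. C5-C9 and N3-C1 are about equally far along at the transition state of the acetyl member.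

Now step back from the transition state and compare the two ends of the reaction, the separated molecules and the ring. Where does each product lie? In the calculation, in rising order of the reaction energy in electronic energy between the separate, relaxed molecules of the two sides at ωB97M-V/def2-TZVP//B3LYP-D3(BJ)/def2-SVP in the gas phase: the ethyl member, -61.4 kcal/mol, and the methyl member, -60.9 kcal/mol, about the same; the acetyl member, -53.1 kcal/mol; the methoxycarbonyl member, -51.8 kcal/mol. Does the reaction energy go along with the barrier here?

Among the four members, in every pair that differs in both, the lower barrier in electronic energy above the separated molecules at ωB97M-V/def2-TZVP//B3LYP-D3(BJ)/def2-SVP in the gas phase goes with the lower reaction energy between the separate, relaxed molecules of the two sides; in one further pair the barrier differs though the reaction energy does not.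

Next, go to the atoms at the transition state, and begin with the one that bears the varied group. What charge does C5 carry? In rising order of the charge on C5 at the transition state: the methoxycarbonyl member, -0.18 e, and the acetyl member, -0.17 e, about the same; the ethyl member, -0.13 e, and the methyl member, -0.13 e, about the same. Does the charge on C5 go along with the barrier?

Among the four members, in every pair that differs in both, the lower barrier in electronic energy above the separated molecules at ωB97M-V/def2-TZVP//B3LYP-D3(BJ)/def2-SVP in the gas phase goes with the less negative charge on C5 at the transition state; in one further pair the barrier differs though that charge does not.

Look across at the alkyne, where C9 is the atom that becomes bonded to C5. In rising order of the charge on C9 at the transition state: the ethyl member, -0.07 e, and the methyl member, -0.07 e, about the same; the acetyl member, -0.04 e, and the methoxycarbonyl member, -0.04 e, about the same. One atom remains for you to check: N3, the atom that becomes bonded to C1. In rising order of the charge on N3 at the transition state: the ethyl member, -0.10 e, and the methyl member, -0.10 e, about the same; the acetyl member, -0.07 e, and the methoxycarbonyl member, -0.05 e, about the same. Does the charge on N3 go along with the barrier?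

Among the four members, in every pair that differs in both, the lower barrier in electronic energy above the separated molecules at ωB97M-V/def2-TZVP//B3LYP-D3(BJ)/def2-SVP in the gas phase goes with the more negative charge on N3 at the transition state; in one further pair the barrier differs though that charge does not.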